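`O=[C:7]1[O:1][C@@H:9]2[CH:6]=[CH:3][C@@:2]1(C(F)(F)F)[CH:11]=[C:5]2Br>>O=[C:7]=[O:1].FC(F)(F)[c:2]1[cH:3][cH:6][cH:9][c:5](Br)[cH:11]1`

`O=[C:7]1[O:1][C@@H:9]2[CH:6]=[CH:3][C@@:2]1(Cl)[CH:11]=[C:5]2Br>>O=[C:7]=[O:1].Cl[c:2]1[cH:3][cH:6][cH:9][c:5](Br)[cH:11]1`

Taken from left to right as drawn, the one reaction is a retro-Diels-Alder loss of carbon dioxide from the bicyclic adduct of a 2-pyrone and an alkyne and so is the other.

The single change between the two structures is the group on C2: a trifluoromethyl group in the trifluoromethyl member, a chlorine atom in the chloro member. On the left-hand side of each reaction stands one bicyclic lactone, whose bridgehead atoms C2 and C9 are linked by three bridges: C7 and O1, C3 and C6, C11 and C5. A bromine atom sits on C5. On the right-hand side stand two molecules: carbon dioxide, which holds C7 and O1, and a benzene ring made of C2, C3, C6, C9, C5 and C11. In both members the C2-C7 bond breaks and the C9-O1 bond breaks, and O1-C7 rises to a double bond. C3-C6 and C11-C5, drawn double on the left-hand side, are bonds of the benzene ring on the right-hand side, as are C2-C3, C2-C11, C6-C9 and C9-C5, drawn single on the left-hand side. On the left-hand side the changed group sits on C2, an atom whose bond to C7 breaks. On the right-hand side it sits on C2 of the benzene ring, with C3 and C11 as neighbours.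

Right-hand side less left-hand side, taken between the separate, relaxed molecules of the two sides: that is either member's reaction energy; two reaction energies within 1.0 kcal/mol of each other are too close to call; otherwise the more negative one is named as the lower; reactants and products keep the structures optimised at B3LYP-D3(BJ)/def2-SVP, where their harmonic frequencies are computed as well; the four reaction energies are computed at B3LYP-D3(BJ)/def2-SVP for the gas phase; the zero-point-corrected energy of a molecule is its electronic energy together with what its harmonic vibrations hold at absolute zero. The trifluoromethyl member has a reaction energy of -50.7 kcal/mol in electronic energy, the chloro member one of -53.6 kcal/mol: a difference of 2.9 kcal/mol, and the chloro member lies lower. In the zero-point-corrected energy the reaction energy of the trifluoromethyl member is -52.5 kcal/mol and that of the chloro member -55.3 kcal/mol: a difference of 2.8 kcal/mol, and the chloro member lies lower. The difference, the chloro member's reaction energy less the trifluoromethyl member's, is itself a reaction energy: that of a formal exchange, the chloro member's reaction run forwards and the trifluoromethyl member's run backwards. The shifts from electronic energy to the zero-point-corrected energy are -1.8 kcal/mol (the trifluoromethyl member) and -1.7 kcal/mol (the chloro member); with its sign, the difference is -2.9 kcal/mol before and -2.8 kcal/mol after the change, 0.1 kcal/mol apart. From 245 reactions of this class 326 pairs were formed and counted: the median shift of a reaction energy is 1.8 kcal/mol in size, the median change of a difference 0.1 kcal/mol; eight in ten differences change by 0.2 kcal/mol or less; a lower member can be named in electronic energy in 247 pairs: in the zero-point-corrected energy the same member is lower in 240, the other in none, and the call is too close in 7; this pair was itself counted. On a further pair from this class, take the difference in the zero-point-corrected energy to be its value in electronic energy: within 0.2 kcal/mol of that value eight times out of ten; of the 247 ranked pairs the ranking survives in 240; the 0.1 kcal/mol of a difference compares with 1.8 kcal/mol for a reaction energy on its own: at least double; the accuracy of the harmonic treatment is not what these counts test. The rule, applied to this pair, misses by 0.1 kcal/mol, within the 0.2 kcal/mol allowed; the chloro member stays the lower member, in electronic energy and in the zero-point-corrected energy.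

How often such an estimate holds was counted on some computed cases of the class; for further cases it may hold less often.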